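`CC[N+:7](=[CH2:5])[O-:2].Fc1cc(F)cc([C:4]#[N:6])c1`

Ethyl on N7, two hydrogens on C5, and on C4 a phenyl ring with fluorines at both positions meta to C4: those are the groups at the reacting atoms of `CC[N+:7](=[CH2:5])[O-:2].Fc1cc(F)cc([C:4]#[N:6])c1>>CC[N:7]1[CH2:5][N:6]=[C:4](c2cc(F)cc(F)c2)[O:2]1`. The step drawn here, read from left to right, is a 1,3-dipolar cycloaddition of a nitrone to a cyano group.

The left-hand molecule, `[CH2:5]=[N+:7]([O-:2])CC`, is overall neutral and carries two formal charges, plus on N7 and minus on O2. N7 is double-bonded to C5 and single-bonded to O2, which gives a chain of three atoms, O2, N7 and C5, with the reacting ends at O2 and C5. Its partner, `[N:6]#[C:4]c1cc(F)cc(F)c1`, has a triple bond between C4 and N6, and N6 is terminal, with no other substituent. Two bonds form: C5-N6 joins the methylene end of the nitrone to the cyano nitrogen, and O2-C4 joins the oxygen end to the cyano carbon. C5-N7 drops to a single bond, and N6-C4 drops to a double bond. The product, `CC[N:7]1[CH2:5][N:6]=[C:4](c2cc(F)cc(F)c2)[O:2]1`, is a five-membered ring running N7, C5, N6, C4, O2 and back to N7, and it has no formal charges. In that ring, C5 is a methylene carbon between two nitrogens, and C4 is bonded to oxygen, nitrogen and the aryl ring. N7 has three single bonds, to the ethyl group, C5 and O2.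

Every barrier here is an electronic energy at B3LYP-D3(BJ)/def2-SVP; no structure was relaxed in a solvent model: each such model acts on the gas-phase geometries as they are; as its zero a barrier has the separated molecules. In the gas phase this step's barrier is 6.9 kcal/mol; in a conductor-like polarizable continuum model of toluene it is 9.4 kcal/mol, a shift of +2.5 kcal/mol with the change of medium. Among the steps counted for the class, 56 in all, the barrier shifts by a median of +2.2 kcal/mol, in eight of ten steps by +0.9 kcal/mol to +3.3 kcal/mol; this step is one of the counted; it lies within that span. Should a further step of the class come up, the barrier in the gas phase plus 2.2 kcal/mol serves as the estimate of the one in the conductor-like model of toluene, plus or minus 1.3 kcal/mol, the span's greatest distance from the median; no error of a continuum model is in that margin, only the spread of the shift; the margin of this class is larger than half of its median shift (1.3 kcal/mol against 2.2 kcal/mol): in eight of ten counted steps the barrier shifts the same way, by +0.9 kcal/mol at one end and +3.3 kcal/mol at the other. Worked through for this step, 6.9 kcal/mol plus 2.2 kcal/mol equals 9.1 kcal/mol; in the conductor-like model of toluene the calculation finds 9.4 kcal/mol; the gap, 0.3 kcal/mol, lies inside the margin; without the 2.2 kcal/mol of the rule the gap is 2.5 kcal/mol.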